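How does the step `C[C:2](=O)[O:5]/[C:9](C)=[C:3](/OC(F)(F)F)[C:7](C(F)(F)F)=[O:4]>>C[C:2](=O)[O:4]/[C:7](C(F)(F)F)=[C:3](/OC(F)(F)F)[C:9](C)=[O:5]` run from its reactant end to its product end, and how high is its barrier?

In the reactant, C2 is the carbonyl carbon of the acetyl group and is bonded to O5. O5 sits on C9, which also carries a methyl group and is double-bonded to C3. C3 bears the trifluoromethoxy group and is joined to C7, which carries the trifluoromethyl group and is double-bonded to O4. As drawn, O4-C2 forms and O5-C2 breaks. Along the backbone, C7-C3 rises to a double bond and C9-O5 rises to a double bond, while O4-C7 drops to a single bond and C3-C9 drops to a single bond. Read across the arrow, the ketone carbon changes from C7 to C9, so the trifluoromethyl group ends on the enol carbon and the methyl group on the ketone carbon.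

The step drawn here, read from left to right, is a 1,5-shift of an acyl group between the two oxygens of an enol ester of a 1,3-dicarbonyl compound.

From the structures one would expect C2 to bridge O4 and O5 at the saddle point in a near-tetrahedral geometry. The forecaster reasoned that no intermediate could be stable there, so the path should run in one stage. The forecaster expected the new bond to form as the old one broke, with neither clearly leading. It reasoned that both bonds would stand about equally far along at the saddle, which should make the transition state central. The forecaster reasoned that the barrier would pay for an electron-poor tetrahedral carbon at the saddle, with no solvent to stabilize it.

For the numbers that follow, the level is B3LYP-D3(BJ)/def2-SVP in the gas phase and the energies are given in electronic energy, unless something else is named; a barrier is counted from the minimum at the reactant end of the path. By bond order is meant the Wiberg bond order in the IAO basis.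

The atom to watch is C2, between O4 and O5: 49% into the stretch of the path in which the bonds change, the electronic energy at B3LYP-D3(BJ)/def2-SVP in the gas phase stands at 13.5 kcal/mol above the minimum at the reactant end of the path; O4-C2 is 1.85 Å long (bond order 0.35), O5-C2 is 1.75 Å long (0.48).

Where does the transition state lie?

The transition state comes at 54% of the stretch of the path in which the bonds change. On its position, the blind forecast that the transition state would be central holds: the two forming and breaking bonds have made 52% of their change in bond order at the transition state, on average: by that measure (under 40% early, over 60% late) it is central; where it lies on the way, in per cent of the stretch, is another measure. For the sequence of O4-C2 and O5-C2, the blind forecast that the two bonds would change together along the path is left without a verdict here. The forecast that the path would run in one stage holds: the path runs in one stage.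

How high is the transition state?

The calculation gives a barrier in electronic energy above the minimum at the reactant end of the path at ωB97M-V/def2-TZVP//B3LYP-D3(BJ)/def2-SVP in the gas phase that comes to 16.2 kcal/mol. Beside it stands a barrier in electronic energy above the minimum at the reactant end of the path at B3LYP-D3(BJ)/def2-SVP in the gas phase that comes to 13.8 kcal/mol. The blind forecast of 28.0 kcal/mol for the barrier in electronic energy above the minimum at the reactant end of the path at B3LYP-D3(BJ)/def2-SVP in the gas phase lies 14.2 kcal/mol over the calculated value.

Look again at O4-C2 and O5-C2: 100% into the stretch of the path in which the bonds change, the electronic energy at B3LYP-D3(BJ)/def2-SVP in the gas phase stands at 4.8 kcal/mol above the minimum at the reactant end of the path; O4-C2 is 1.44 Å long (bond order 0.86), O5-C2 is 2.40 Å long (0.05). At 100% of that stretch the path is not yet at its end: the energy there lies 3.4 kcal/mol above the minimum at the product end of the path. The step carries a reaction energy in electronic energy between the minima at the two ends of the path at B3LYP-D3(BJ)/def2-SVP in the gas phase that comes to 1.4 kcal/mol.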